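The bonds to be made and broken carry their atom labels in this reaction: `[H]/[N:6]=[CH:4]\[CH2:9][CH2:5][OH:2]>>[O:2]=[CH2:5].[NH2:6][CH:4]=[CH2:9]`. The steps of one class all share one pattern of changing bonds between the same elements; in this step a hydrogen-nitrogen bond forms, a carbon-carbon bond breaks, a hydrogen-oxygen bond breaks, a carbon-carbon single bond becomes a double bond, a carbon-oxygen single bond becomes a double bond and a carbon-nitrogen double bond becomes a single bond; the members are steps that start from one molecule, taken from a public data set and computed anew. The class takes in which changing bonds share an atom and leaves out all else in a structure; in size the members go up to 10 non-hydrogen atoms. The starting material is a short open chain with an imine at one end and a primary alcohol at the other. N6 carries one hydrogen and a double bond to C4. C4 carries one hydrogen and is joined to C9. C9 and C5 are both methylene carbons, and C5 carries the hydroxyl group, O2 with its hydrogen H2. H2 is the one hydrogen that changes partner: O2-H2 breaks and N6-H2 forms. C5-C9 breaks, and one molecule becomes two. C5-O2 rises to a double bond, C9-C4 rises to a double bond and C4-N6 drops to a single bond. At the saddle point the reacting atoms N6, C4, C9, C5, O2 and H2 form a ring of six atoms. The products are formaldehyde, with C5 as its carbonyl carbon, and vinylamine, whose N6 bears two hydrogens and whose C9 is a terminal methylene. Gas phase, electronic energies, barriers from the minimum at the reactant end of the path; the geometries come from B3LYP-D3(BJ)/def2-SVP. Between B3LYP-D3(BJ)/def2-SVP and ωB97M-V/def2-TZVP this step's barrier moves by +6.4 kcal/mol: from 36.4 kcal/mol to 42.8 kcal/mol. Over 31 steps of the class, computed alike, that change has a median of +5.1 kcal/mol; its middle eight tenths run from +3.4 kcal/mol to +7.3 kcal/mol: this step lies inside that span. For a next step computed alike expect the barrier at ωB97M-V/def2-TZVP within 2.2 kcal/mol of its barrier at B3LYP-D3(BJ)/def2-SVP plus the class's median: eight of ten or more of the counted steps lay inside. If nothing is added, this step's barrier at B3LYP-D3(BJ)/def2-SVP is 6.4 kcal/mol off the one at ωB97M-V/def2-TZVP; with the median added the sum reads 41.5 kcal/mol and misses by 1.3 kcal/mol: within the allowance. This step is itself among the 31 steps counted.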